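`C[C:2](C)=[CH2:1].C=[C:8](C)[CH:5]=O`

Question: which bonds change in this step between two molecules, and how is its barrier to be read for a further step of its kind?

The ring of reacting atoms at the saddle point has four atoms, C1, C2, C5 and C8 in that order, in the step `C[C:2](C)=[CH2:1].C=[C:8](C)[CH:5]=O>>C=[C:8](C)[CH2:1][C:2](C)(C)[CH:5]=O`. The steps classed with this one are steps that start from two molecules, taken from a public data set and computed anew; they share one pattern of bonds with it: two carbon-carbon bonds form, a carbon-carbon bond breaks and a carbon-carbon double bond becomes a single bond. Of a structure only the changing bonds, and which of them have an atom in common, decide on membership; 10 non-hydrogen atoms is the largest member's size.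

The molecule `C[C:2](C)=[CH2:1]` is isobutene: C2 carries two methyl groups and a double bond to C1, a methylene end with two hydrogens. The molecule `C=[C:8](C)[CH:5]=O` is methacrolein: C8 carries a methyl group, a double bond to a methylene end and a single bond to C5, and C5 is the carbon of the aldehyde group, with one hydrogen and a double bond to oxygen. C1 and C2 come from one molecule, C5 and C8 from the other. C8-C5 breaks, which parts the aldehyde group from the carbon that held it. C5-C2 forms and C8-C1 forms, each joining an atom of one molecule to an atom of the other. C2-C1 drops to a single bond. In the product `C=[C:8](C)[CH2:1][C:2](C)(C)[CH:5]=O`, C1 is a methylene link between C8 and C2, C2 bears four carbons, namely two methyl groups, C1 and the aldehyde carbon C5, and C8 bears C1 where it bore C5.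

Both barriers count from the separated molecules, at B3LYP-D3(BJ)/def2-SVP, with geometries and harmonic frequencies of that level, as ideal gases at 298.15 K and 1 atm each; in this class two molecules meet at the saddle point. A free energy of activation holds more than the electronic barrier: the changes in zero-point energy and thermal enthalpy, and the entropy change times minus the temperature. In free energy the barrier of this step reads 78.0 kcal/mol, in electronic energy 65.1 kcal/mol: they differ by the correction, +12.9 kcal/mol. By itself the entropy term is +13.1 kcal/mol: two molecules that moved freely are one unit at the saddle point, and that motion is now vibration. The class is counted over 186 steps: their median correction is +13.8 kcal/mol, and four in five of them fall between +12.2 kcal/mol and +15.2 kcal/mol; the step told here lies inside that range. For a further step of the class: its electronic barrier plus 13.8 kcal/mol, margin 1.6 kcal/mol: enough in at least four of five counted steps. Here: 78.9 kcal/mol by the sum, 78.0 kcal/mol by the calculation: 0.9 kcal/mol apart, inside the margin.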